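Which groups sit on the reacting atoms of `[cH:11]1[cH:8][cH:5][n:7][n:2][cH:10]1.CO/[CH:9]=[CH:1]/C#N>>CO[C@H:9]1[C@@H:5]2[CH:8]=[CH:11][C@@H:10]([N:2]=[N:7]2)[C@@H:1]1C#N`?

As drawn, from left to right, this step is a Diels-Alder reaction of an azine with an alkene.

The azine is pyridazine, `[cH:11]1[cH:8][cH:5][n:7][n:2][cH:10]1`, a six-membered ring with two adjacent nitrogens, N7 and N2. Its reacting carbons, C5 and C10, each carry one hydrogen; C5 stands next to N7 and C10 next to N2. The alkene, `CO/[CH:9]=[CH:1]/C#N`, is drawn as its E isomer. Each of its two carbons also carries one hydrogen; C9 bears the methoxy group and C1 the cyano group.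

Which bonds are new on the product side? Two bonds form: C5-C9 and C10-C1.

Which bonds are gone? No bond breaks outright. C9-C1 drops to a single bond. C5-N7 and N2-C10 drop to single bonds, and C8-C5 and C11-C10 likewise. N7-N2 rises to a double bond, and C11-C8 rises to a double bond.

What is the product? It is one bicyclic molecule, `CO[C@@H:9]1[C@@H:1](C#N)[C@H:10]2[CH:11]=[CH:8][C@@H:5]1[N:7]=[N:2]2`, with C5 and C10 as its bridgeheads. Three two-atom bridges link them: N7 and N2, C8 and C11, C9 and C1. C5, C10, C9 and C1 are its four stereocentres as drawn.

A reaction energy is the difference between the separate, relaxed molecules of the two sides; only the level of the energy changes: the geometries are those of B3LYP-D3(BJ)/def2-SVP; the energies are electronic, in the gas phase.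

This step's reaction energy is 2.3 kcal/mol at B3LYP-D3(BJ)/def2-SVP and -4.5 kcal/mol at ωB97M-V/def2-TZVP, a shift of -6.8 kcal/mol; the two levels give the reaction energy opposite signs.

Among the 586 steps counted for this class, the shift has its median at -3.8 kcal/mol; -5.1 kcal/mol to -2.7 kcal/mol holds eight of ten; among those counted, this step lies under that span.

For a further step of this class, the reaction energy at ωB97M-V/def2-TZVP is estimated as the one at B3LYP-D3(BJ)/def2-SVP less 3.8 kcal/mol, usually to within 1.3 kcal/mol, that span's farthest reach from its median; the margin tells how well the one level can stand in for the other in this class, not how accurate either is.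

For this step the rule yields 2.3 kcal/mol less 3.8 kcal/mol, that is -1.5 kcal/mol; the value computed at ωB97M-V/def2-TZVP is -4.5 kcal/mol; the difference, 3.0 kcal/mol, is outside the margin.

How often such an estimate holds was counted on some computed cases of the class; for further cases it may hold less often.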